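What does the path look like when this small ring gives up its nitrogen?

Let us take it patiently, and start at the reactant end of the path, with the molecule exactly as drawn, every bond in its place. The reaction is `CC(C)CC[C@@:6]1(F)[N:9]=[N:1]1>>CC(C)CC[C:6]F.[N:9]#[N:1]`. Read the left side slowly. There is a three-membered ring made of one carbon and two nitrogens, with a double bond between the nitrogens. The ring carbon is C6, and the nitrogens are N9 and N1. C6 carries a fluorine atom and a branched chain of five carbons, so it has four neighbours in all. Now read the right side. C6 keeps its fluorine and its chain and has two neighbours left. N9 and N1 stand as a molecule of their own, drawn with a triple bond. Comparing the two sides, two bonds must break, C6-N9 and C6-N1. N9-N1 stays intact, drawn double on the left and triple on the right. The bonds inside the chain are the same on both sides. The whole story, then, concerns three atoms, C6, N9 and N1.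

As drawn, from left to right, this step is a loss of dinitrogen from a diazirine to a carbene.

Two conventions come next. The level here is B3LYP-D3(BJ)/def2-SVP in the gas phase and the kind of energy electronic energy, save where another is named; a barrier is measured from the minimum at the reactant end of the path. And by bond order is meant the Wiberg bond order in the IAO basis.

With those in hand, keep your eye on C6 and its two bonds to nitrogen, C6-N9 and C6-N1. 25% of the way along the stretch of the path in which the bonds change the electronic energy at B3LYP-D3(BJ)/def2-SVP in the gas phase lies 34.4 kcal/mol above the minimum at the reactant end of the path; C6-N9 measures 1.93 Å (bond order 0.65), C6-N1 measures 1.64 Å (0.79).

Where does the transition state lie? The transition state comes at 33% of the stretch of the path in which the bonds change.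

And how high does it stand? The calculation finds a barrier above the minimum at the reactant end of the path, in electronic energy at B3LYP-D3(BJ)/def2-SVP in the gas phase that comes to 35.5 kcal/mol. Beside it stands a barrier above the minimum at the reactant end of the path, in electronic energy at ωB97M-V/def2-TZVP//B3LYP-D3(BJ)/def2-SVP in the gas phase that comes to 36.8 kcal/mol.

Does that transition state count as early or late? Early or late is judged here by the bond orders: on average the two breaking bonds have come 37% of their way at the transition state (early under 40%, late over 60%), which makes it early; the place on the way, in per cent of the stretch, is a second measure. Along the path the bonds change in one stage.

Now look at C6 once more, and at its distances to N9 and N1, on the other side of the transition state. 75% of the way along the stretch of the path in which the bonds change the electronic energy at B3LYP-D3(BJ)/def2-SVP in the gas phase lies 21.8 kcal/mol above the minimum at the reactant end of the path; C6-N9 measures 2.53 Å (bond order 0.11), C6-N1 measures 2.24 Å (0.16).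

From the point at 75% of that stretch the energy has 9.9 kcal/mol yet to fall to the minimum at the product end of the path. The calculation gives a reaction energy between the minima at the two ends of the path, in electronic energy at B3LYP-D3(BJ)/def2-SVP in the gas phase that comes to 11.9 kcal/mol.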